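`C[C:2](O)=[O:1].[H]/N=[CH:7]\C`

Groups at the reacting atoms, as drawn: in acetic acid the carbonyl carbon C2 carries a methyl group and a hydroxyl group and is double-bonded to O1; in ethanimine the carbon C7 carries a methyl group and the hydrogen H7 and is double-bonded to a nitrogen with its own hydrogen. The step as drawn is `C[C:2](O)=[O:1].[H]/N=[CH:7]\C>>[H]/N=[C:7](\C)[C:2](C)(O)[OH:1]`. This step is classed by the bonds that change in it: a carbon-carbon bond forms, a hydrogen-oxygen bond forms, a carbon-hydrogen bond breaks and a carbon-oxygen double bond becomes a single bond; the other members are steps that start from two molecules, taken from a public data set and computed anew, that share this pattern. For the class it counts which bonds change and which of them share an atom, nothing else in the molecules; no member has more than 10 non-hydrogen atoms.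

Bond by bond, in labels: C2-C7 forms, joining the carbonyl carbon of the acid to the imine carbon. C7-H7 breaks, and H7 goes to the carbonyl oxygen as O1-H7 forms, in the same step. C2-O1 drops to a single bond. At the saddle point C2, O1, H7 and C7 make up a ring of four atoms. In the product C2 bears two hydroxyl groups, a methyl group and C7: four neighbours, against three in the acid. C7 bears a methyl group, C2 and the double bond to nitrogen, with C2 in the place of H7; the imine carbon that carried a hydrogen is now a ketimine carbon.

Both barriers count from the separated molecules, at B3LYP-D3(BJ)/def2-SVP, with geometries and harmonic frequencies of that level, as ideal gases at 298.15 K and 1 atm each; in this class two molecules meet at the saddle point. A free energy of activation holds more than the electronic barrier: the changes in zero-point energy and thermal enthalpy, and the entropy change times minus the temperature. This step's barrier is 73.9 kcal/mol in electronic energy and 83.0 kcal/mol in free energy: a correction of +9.1 kcal/mol. +12.0 kcal/mol is the entropy term by itself: where two molecules moved and turned freely, one unit does so at the saddle point, and the rest has become vibration. In the 86 steps counted for this class the median correction is +9.3 kcal/mol, four in five from +7.4 kcal/mol to +10.7 kcal/mol; this step's correction lies inside that range. With 9.3 kcal/mol added, the electronic barrier met the barrier in free energy within 1.9 kcal/mol in at least four of five counted steps; the same serves for a further step of the class. Applied here the rule yields 83.2 kcal/mol, the calculation 83.0 kcal/mol; that leaves 0.2 kcal/mol, which is inside the margin.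

How often such an estimate holds was counted on some computed cases of the class; for further cases it may hold less often.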